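Every bond survives this step, and start and end carry the same connections: the atoms keep their partners, and one ring swings against its neighbour. Two cases sit side by side in these notes. `c1n[c:4]([N:2]2CCC(CC2)c2[nH]cnc2C)[c:1](-[c:3]2[c:5](ccc[cH:8]2)[CH3:10])[cH:6]n1` is molecule A, and `CC(c1c(c(ccc1)C(C)C)NC(=O)[NH:11][c:12]1[n:17]([c:15]2[cH:18]cccc2n1)-[c:13]1[c:16](ncc[cH:20]1)[CH3:14])C` is molecule B. Behind both geometries and energies stands OrbMol v2, a neural network potential. Both drawings show the same layout at the moving part, a single bond with an aromatic ring at each end. The step, each time, is the passage of two joined aromatic rings through one plane. In molecule A the axis C3-C1 joins a benzene ring to a pyrimidine ring, whereas in molecule B the axis N17-C13 joins the nitrogen of a benzimidazole to a pyridine ring. That is the first difference: carbon to carbon in one, nitrogen to carbon in the other.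

Now read off what has to get past what. Next to the axis of molecule A, C4 bears a nitrogen substituent, C6 bears a hydrogen, C5 bears a methyl group and C8 bears a hydrogen. Next to the axis of molecule B, C12 bears a nitrogen substituent, C15 belongs to a fused ring, C16 bears a methyl group and C20 bears a hydrogen. These molecules differ in more than the groups next to the axis. Away from the moving bond, molecule A hangs a piperidine from C4, and that piperidine holds a methylimidazole, while molecule B hangs a urea from C12, ending in a benzene ring with two isopropyl groups.

Molecule A first. In the flat form of molecule A C5 lines up with C6, and C8 with C4. The twist of one ring against the other of molecule A reads 10° in the transition structure, against about 65° in the first minimum and about 70° in the second minimum. For the labels: H10 is on the methyl group at C5, H6 on C6, H8 on C8, and N2 is the piperidine nitrogen. Where C5 of molecule A passes C6, H10···H6 closes to 1.96 Å at the saddle, and where C8 of molecule A passes C4, H8···N2 closes to 2.16 Å at the saddle point. Those two contacts are the pinch points of this turn. Numbers mean gas-phase electronic energy, measured from the first minimum. The saddle gives a barrier of 16.1 kcal/mol for molecule A. Each barrier comes from one starting conformer only. End minus start of molecule A is 0.5 kcal/mol, too little to call one the lower.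

On to the second drawing. At the transition state C12 of molecule B faces C20 and C15 faces C16. The twist about N17-C13 of molecule B moves from about 65° through 10° at the saddle point to about 80°. N11 is the urea nitrogen on C12, H20 sits on C20, H18 sits on the fused benzene ring, and H14 is on the methyl group. At the saddle point, where C12 of molecule B meets C20, N11···H20 is down to 2.07 Å, and where C15 of molecule B passes C16, H18···H14 closes to 1.90 Å in the transition state. This turn costs a barrier of 28.2 kcal/mol for molecule B. The end minus the start of molecule B is 0.8 kcal/mol, too little to call one the lower. Molecule B has the higher barrier, 12.1 kcal/mol above that of molecule A. C3-C1 of molecule A goes from 1.49 Å in the first minimum to 1.50 Å in the transition state and to 1.49 Å in the second minimum, and N17-C13 of molecule B is 1.42 Å in the first minimum, 1.45 Å in the transition structure and 1.42 Å in the second minimum. One transition state was located for each molecule, and more may exist. A last note on the method. The potential was built to copy ωB97M-V in def2-TZVPD.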